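`N#Cc1cc[c:7](-[c:5]2[c:6](-[c:9]3[c:2]([F:11])cc(F)c[cH:10]3)[n:3]cc(OCC3CCNCC3)[cH:8]2)[cH:4]c1`

You asked what it costs to turn the difluorophenyl ring about C6-C9 on this pyridine, and the answer starts with the groups beside that bond. Here is the molecule, with the cyanophenyl ring on C5 and the ether and piperidine chain out at the far edge of the pyridine: `N#Cc1cc[c:7](-[c:5]2[c:6](-[c:9]3[c:2]([F:11])cc(F)c[cH:10]3)[n:3]cc(OCC3CCNCC3)[cH:8]2)[cH:4]c1`. Next to the axis, C2 bears a fluorine, C10 bears a hydrogen, C5 bears an aryl ring and N3 is bare. The motion is a biaryl-type turn through the plane. In the flat form C5 lines up with C10, and N3 with C2.

From the drawing alone, a forecaster judged the N3 and C2 side of the flat form roomy, as the nitrogen carries no hydrogen, though its lone pair faced F11 and that electrostatic repulsion cancelled most of the usual gain from a ring nitrogen beside the bond. The main cost, the forecaster reasoned, lay on the other side, where H10 was pushed against C7, the first atom of the neighbouring ring. That ring was taken to stay almost perpendicular to the pyridine, leaving H10 to meet its face rather than its edge. The forecaster judged this contact softer than an ortho-methyl one, as the neighbouring ring could tilt and the C5-C7 and C6-C9 bonds could splay outward. Conjugation across C6-C9 was thought to return a little energy at planarity, too little to offset these costs. The forecaster pictured a starting twist beyond that of a simple phenylpyridine yet short of perpendicular, with a moderate barrier and no part for the distant ether and piperidine chain.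

Now to the calculation. Behind the structures and energies stands a neural network potential, OrbMol v2. Follow the twist first. The twist about C6-C9 runs from about 60° through 0° at the saddle to about 60°. The forecast of 48° for the twist at the start was about 12° too narrow. The torsion C5-C6-C9-C2 measures 180° at the saddle point. Look next at the contacts. At the transition state, where C5 meets C10, C7···H10 is down to 2.21 Å. Where N3 passes C2, the nearest approach is N3···F11 at 2.56 Å. C7-C5 turns as well on the way. The bond and its angle complete the geometry. C6-C9 reads 1.50 Å in the transition state, against 1.49 Å before the turn and 1.49 Å after the turn. Before the turn the angle C6-C9-C10 is 122°, at the transition state 123°, after the turn 122°. The potential was fitted to ωB97M-V/def2-TZVPD. Now for the cost. The measure is gas-phase electronic energy, from the first minimum, unless noted. The turn demands a 9.4 kcal/mol barrier in electronic energy. The path was traced from a single starting conformer. The guess for the barrier in electronic energy, 5.0 kcal/mol, turned out 4.4 kcal/mol too low. Thermal terms turn this into a free energy barrier of 10.1 kcal/mol at 298 K (Grimme's treatment of low modes). The end minus the start is 0.0 kcal/mol in electronic energy, too little to call one the lower. The free energy of the step at 298 K comes to 0.0 kcal/mol. A second flat form, C5 beside C2, was left out.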